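The groups at the reacting atoms can be read straight off the drawn reaction, `O=c1o[cH:8][cH:4][cH:1][c:9]1C(F)(F)F.C[C:2]#[C:5]Br>>C[C:2]1=[C:5](Br)[C@@H:8]2OC(=O)[C@@:9]1(C(F)(F)F)[CH:1]=[CH:4]2`. The step drawn here, read from left to right, is a Diels-Alder reaction of a 2-pyrone with an alkyne. In the pyrone `O=c1o[cH:8][cH:4][cH:1][c:9]1C(F)(F)F`, C9 carries the trifluoromethyl group and is bonded to the lactone carbonyl carbon. C8, at the other end of the four-carbon stretch C9, C1, C4, C8, carries a hydrogen and is bonded to the ring oxygen. C1 and C4 each carry one hydrogen. The six-membered ring of the pyrone holds the ring oxygen, the carbonyl carbon and these four carbons, and in its alternating form the double bonds lie between C9 and C1 and between C4 and C8. The alkyne `C[C:2]#[C:5]Br` has two unlike ends: C2 carries a methyl group and C5 carries a bromine atom. The labels pair these ends with the pyrone: C2 bonds to C9, the carbon with the trifluoromethyl group, and C5 bonds to C8, the carbon attached to the ring oxygen. Two bonds form, C9-C2 and C8-C5, and no bond breaks. C9-C1 drops to a single bond, and C4-C8 drops to a single bond. C1-C4 rises to a double bond, and C2-C5 drops to a double bond. The product `C[C:2]1=[C:5](Br)[C@H:8]2[CH:4]=[CH:1][C@:9]1(C(F)(F)F)C(=O)O2` contains a new six-membered carbon ring of C9, C2, C5, C8, C4 and C1, with double bonds at C2-C5 and C1-C4. The lactone unit now bridges C8 and C9; C9 bears the trifluoromethyl group, C2 the methyl group, C5 the bromine atom and C8 a hydrogen and the ring oxygen. In this class two molecules meet at the saddle point; level, geometries and harmonic frequencies: B3LYP-D3(BJ)/def2-SVP, gas phase; both barriers count from the separated molecules. Vibrations keep half a quantum each even at absolute zero: the zero-point energy; its change on the way to the saddle point goes into the barrier. A correction of +0.6 kcal/mol leads from 18.3 kcal/mol in electronic energy to 18.9 kcal/mol with zero-point energy. Four in five of 157 counted reactions of the class show a correction from +0.5 kcal/mol to +1.0 kcal/mol, median +0.7 kcal/mol. What to try on a further reaction of the class: add 0.7 kcal/mol, allow a margin of 0.3 kcal/mol; at least four cases in five stayed inside that. For this reaction the sum is 19.0 kcal/mol, the computed barrier 18.9 kcal/mol: a gap of 0.1 kcal/mol, inside the margin.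

How often such an estimate holds was counted on some computed cases of the class; for further cases it may hold less often.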